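The question is which bonds have to be made and broken in `[CH:3]#[N+:5][NH-:8].C[C:6](C#N)=[CH2:9]>>C[C@@:6]1(C#N)[NH:8][N:5]=[CH:3][CH2:9]1`, and what barrier this step has. The step drawn here, read from left to right, is a 1,3-dipolar cycloaddition of a nitrile imine to an alkene.

Two bonds have to be made, C3-C9 and N8-C6. Outright breaking touches none of the bonds as drawn: C3-N5 drops from a triple to a double bond, and C9-C6 drops to a single bond.

The three-atom partner is `[CH:3]#[N+:5][NH-:8]`, a chain that runs C3, N5, N8. C3 carries one hydrogen and is triply bonded to N5. N5 bears the formal positive charge and is joined to N8 by a single bond. N8 carries one hydrogen and the formal negative charge. These two hydrogens are the chain's only substituents.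

The two-carbon partner is `C[C:6](C#N)=[CH2:9]`. C9 is a methylene end with two hydrogens, and C6 bears a methyl group and a cyano group. Neither group is touched by the bond changes; both stay on C6.

The pairing of the ends is therefore fixed by the labels: C3, the carbon end of the chain, bonds to the methylene end C9, and N8, the nitrogen end, bonds to the substituted carbon C6. At the saddle point the reacting atoms C3, N5, N8, C6 and C9 form a ring of five atoms.

The product `C[C@@:6]1(C#N)[NH:8][N:5]=[CH:3][CH2:9]1` holds a new five-membered ring, closed by C3-C9 and N8-C6. C6 now bears the methyl group, the cyano group, N8 and C9, and it is a stereocentre, drawn as one enantiomer. N8 keeps its hydrogen, and the two formal charges are gone.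

On geometries from B3LYP-D3(BJ)/def2-SVP throughout: electronic energies in the gas phase, with barriers from the complex of the two partners. The two molecules first bind to a complex that lies 7.0 kcal/mol below them at B3LYP-D3(BJ)/def2-SVP; from the separated molecules the saddle point stands at 1.0 kcal/mol: the barriers here count from the complex, where the climb starts. One caution: in a basis of this size each partner borrows the other's basis functions once the two are close, which lowers the complex and the transition state by a few kcal/mol against the separated molecules (basis-set superposition). This step's barrier reads 8.0 kcal/mol at B3LYP-D3(BJ)/def2-SVP and 10.2 kcal/mol at ωB97M-V/def2-TZVP, a move by +2.2 kcal/mol. Eight of ten of the 285 steps of its class computed alike show a move between +0.5 kcal/mol and +3.1 kcal/mol, with a median of +1.8 kcal/mol: this step lies inside that span. For a next step of this class computed alike: add the class's median to the barrier at B3LYP-D3(BJ)/def2-SVP and allow for 1.3 kcal/mol: in eight of ten or more of these steps the sum lay that near the barrier at ωB97M-V/def2-TZVP. For this step the sum is 9.8 kcal/mol and the barrier at ωB97M-V/def2-TZVP 10.2 kcal/mol: 0.4 kcal/mol apart, within the allowance; without the median added the miss is 2.2 kcal/mol; this step is one of the 285 steps counted.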